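Read as drawn, the step `COC[C@:8](C)([CH2:9][CH:6]=[CH2:2])[CH:4]=[CH2:1]>>COC/[C:8](C)=[CH:4]\[CH2:1][CH2:2][CH:6]=[CH2:9]` centres on C8, a quaternary carbon that carries four different groups: a methyl group, a methoxymethyl group, a vinyl group made up of C4 and C1, and an allyl group made up of C9, C6 and C2. As drawn, from left to right, this step is a Cope rearrangement.

The reactant is an open-chain diene with two double bonds, C4-C1 and C2-C6, and each of them has an unsubstituted methylene end, C1 and C2 respectively. Two saturated carbons stand between C4 and C6: the stereocentre C8 and the methylene carbon C9. C4 and C6 each bear one hydrogen. The oxygen of the methoxymethyl group is separated from C8 by one carbon, and none of its bonds changes.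

The single bond C9-C8, which ties the allyl group to the quaternary carbon, breaks. The new bond C2-C1 forms between the two methylene ends. C4-C1 and C2-C6 each drop to a single bond, while C8-C4 and C6-C9 each rise to a double bond.

The product is again an open-chain diene, and no ring is drawn on either side. New in it are the link C2-C1, now joining two methylene groups, a double bond at C8, which keeps the methyl and methoxymethyl groups and is no longer a stereocentre, and a double bond at C6 with C9 as its methylene end. At the saddle point in the calculation, C1, C2, C6, C9, C8 and C4 form a ring of six atoms, a chair.

Counted from the reactant at its lowest located minimum: electronic energies, gas phase, geometries from B3LYP-D3(BJ)/def2-SVP throughout. This step's barrier reads 36.0 kcal/mol at M06-2X/def2-TZVP and 38.1 kcal/mol at ωB97M-V/def2-TZVP, a move by +2.1 kcal/mol. Over 506 steps of the class, computed alike, that change has a median of +2.2 kcal/mol; its middle eight tenths run from +1.8 kcal/mol to +2.8 kcal/mol: this step lies inside that span. What to allow for on a next step of this class computed alike: 0.6 kcal/mol around the barrier at M06-2X/def2-TZVP with the class's median added, as in eight of ten or more of these steps. Held against this step: the sum, 38.2 kcal/mol, lies 0.1 kcal/mol from the barrier at ωB97M-V/def2-TZVP, 38.1 kcal/mol: inside the allowance.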